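`Fc1cccc([C:2]2=[C:7](C(F)(F)F)[C@@H:9]3CC[C@H:8]2[C:6]3=[O:3])c1>>[O+:3]#[C-:6].Fc1cccc([C:2]2=[CH:8]CC[CH:9]=[C:7]2C(F)(F)F)c1`

`FC(F)(F)[C:7]1=[C:2](C2CC2)[C@@H:8]2CC[C@H:9]1[C:6]2=[O:3]>>[O+:3]#[C-:6].FC(F)(F)[C:7]1=[CH:9]CC[CH:8]=[C:2]1C1CC1`

Taken from left to right as drawn, each of the two reactions is a cheletropic loss of carbon monoxide from a cyclic ketone to a diene.

Same in the 3-fluorophenyl member and the cyclopropyl member: the left-hand side is one molecule, a bridged bicyclic ketone, with a six-membered carbon ring spanned by a one-carbon carbonyl bridge. The right-hand side is two molecules, carbon monoxide and a diene with a six-membered ring. The bridge is C6, carrying O3, and it joins ring carbons C8 and C9. C7 carries a trifluoromethyl group in both reactions.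

Bonds next, told once for both: C8-C6 and C9-C6 break, which puts C6 and O3 on their own as carbon monoxide. C6-O3, drawn double on the left, is drawn triple on the right. In the ring, C8-C2 rises to a double bond, C7-C9 rises to a double bond, and C2-C7 drops to a single bond.

The one group that changes sits on C2: a 3-fluorophenyl ring in the 3-fluorophenyl member, a cyclopropyl ring in the cyclopropyl member. On the left-hand side C2 is one end of the double bond to C7, with C8 as its other ring neighbour. On the right-hand side the group is on C2 still, and C2 is now one end of the double bond to C8, with a single bond to C7. On both sides, then, the group stands on an atom whose bonds change. C2 holds neither of the broken bonds; C8, next to it, holds one.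

Right-hand side less left-hand side, taken between the separate, relaxed molecules of the two sides: that is either member's reaction energy; a difference of 1.0 kcal/mol or less is too close to call; above that, the lower reaction energy is the more negative or less positive one; the structures of reactants and products were optimised once, at B3LYP-D3(BJ)/def2-SVP, and both levels use them; the four reaction energies are electronic energies, computed for the gas phase.

The 3-fluorophenyl member's reaction energy at B3LYP-D3(BJ)/def2-SVP amounts to 12.6 kcal/mol, the cyclopropyl member's to 12.9 kcal/mol: a difference of 0.3 kcal/mol, too close to call.

At ωB97M-V/def2-TZVP the reaction energy of the 3-fluorophenyl member is 8.1 kcal/mol and that of the cyclopropyl member 9.4 kcal/mol; the 3-fluorophenyl member's reaction energy is the lower of the two, by 1.3 kcal/mol.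

On paper, the cyclopropyl member's reaction forwards and the 3-fluorophenyl member's backwards add up to an exchange, whose energy is the cyclopropyl member's reaction energy less the 3-fluorophenyl member's.

The 3-fluorophenyl member's reaction energy shifts by -4.5 kcal/mol between B3LYP-D3(BJ)/def2-SVP and ωB97M-V/def2-TZVP; the cyclopropyl member's shifts by -3.5 kcal/mol: the difference goes from +0.3 kcal/mol to +1.3 kcal/mol, a change of 1.0 kcal/mol.

For this class the count runs over 320 pairs, which draw on 264 reactions: the median shift of a reaction energy is 4.5 kcal/mol in size, the median change of a difference 0.5 kcal/mol; eight in ten differences change by 1.1 kcal/mol or less; for the 192 pairs that can be ranked at B3LYP-D3(BJ)/def2-SVP, the ranking at ωB97M-V/def2-TZVP is the same in 148, reversed in none and too close to call in 44; this pair is one of the pairs counted for the class.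

If a further pair from the class is to be judged, carry the difference at B3LYP-D3(BJ)/def2-SVP over unchanged; eight times out of ten the difference at ωB97M-V/def2-TZVP lies within 1.1 kcal/mol of that; in 148 of the 192 ranked pairs the lower member stays the same; single reaction energies are shifted at least twice as much, 4.5 kcal/mol against 0.5 kcal/mol in the median; what is measured is the change of level, not the error of either level.

Held against that rule, this pair's difference changes by 1.0 kcal/mol, within the rule's 1.1 kcal/mol; the call is too close at B3LYP-D3(BJ)/def2-SVP; at ωB97M-V/def2-TZVP the lower reaction energy belongs to the 3-fluorophenyl member.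

How often such an estimate holds was counted on some computed cases of the class; for further cases it may hold less often.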